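Two bonds have to be made in `C[C:8]#[N+:4][O-:9].CN(C)[C:7]#[N:5]>>CN(C)[c:7]1[o:9][n:4][c:8](C)[n:5]1`: C8-N5 and O9-C7. The step drawn here, read from left to right, is a 1,3-dipolar cycloaddition of a nitrile oxide to a nitrile. No bond has to be broken outright: every pair of atoms joined on the left is still joined on the right.

Take the two partners in turn, the way you would sketch them in a notebook. One partner, `C[C:8]#[N+:4][O-:9]`, has a methyl group on C8, a triple bond from C8 to N4, and O9 attached to N4, with a formal plus charge on N4 and a formal minus charge on O9. The other, `CN(C)[C:7]#[N:5]`, has a dimethylamino group on C7 and a triple bond from C7 to N5. Three ring atoms come from one partner, O9, N4 and C8, and two from the other, C7 and N5. Joining C8 to N5 and O9 to C7 closes a ring of five atoms: C7, O9, N4, C8 and N5. The methyl group stays on C8 and the dimethylamino group stays on C7. N5 sits between the two ring carbons, and O9 sits next to N4. C8-N4, N5-C7 and N4-O9 end up as bonds of that ring. Drawing the ring settles the connectivity and leaves the energies and the timing open.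

Before any numbers, the ground rules: the level is B3LYP-D3(BJ)/def2-SVP in the gas phase and the energies are given in electronic energy, unless something else is named; a barrier is counted from the complex of the two partners. Bond talk needs a definition as well: by bond order is meant the Wiberg bond order in the IAO basis.

Now walk the path, watching C8, N5, O9 and C7: 1% into the stretch of the path in which the bonds change, the electronic energy at B3LYP-D3(BJ)/def2-SVP in the gas phase stands at 13.8 kcal/mol above the complex of the two partners; C8-N5 is 2.30 Å long (bond order 0.08), O9-C7 is 2.63 Å long (0.05).

Where does the transition state lie? The transition state comes at 26% of the stretch of the path in which the bonds change. And by bond order, how far along is it? The two forming bonds have made 22% of their change in bond order at the transition state, on average: by that measure (under 40% early, over 60% late) it is early; where it lies on the way, in per cent of the stretch, is another measure. What does it cost to get there? The calculation gives a barrier of 21.3 kcal/mol in electronic energy above the complex of the two partners at B3LYP-D3(BJ)/def2-SVP in the gas phase. Beside it stands a barrier of 21.2 kcal/mol in electronic energy above the complex of the two partners at ωB97M-V/def2-TZVP//B3LYP-D3(BJ)/def2-SVP in the gas phase.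

Do the two new bonds change together or one after the other? Along the path O9-C7 lags behind C8-N5. C8-N5 is half changed at 39% of the stretch of the path in which the bonds change, and O9-C7 is half changed at 69% of that stretch. The path has a single stage.

Look once more at C8-N5 and O9-C7: 99% into the stretch of the path in which the bonds change, the electronic energy at B3LYP-D3(BJ)/def2-SVP in the gas phase stands at 37.3 kcal/mol below the complex of the two partners; C8-N5 is 1.39 Å long (bond order 1.19), O9-C7 is 1.43 Å long (1.03). At 99% of that stretch the path is not yet at its end: the energy there lies 16.0 kcal/mol above the minimum at the product end of the path. The step carries a reaction energy in electronic energy between the minima at the two ends of the path at B3LYP-D3(BJ)/def2-SVP in the gas phase that comes to -53.3 kcal/mol.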